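`C[B:4](C)[O:8][CH:3]=[CH2:7].C[C@H](CC#N)[CH:9]=[O:2]`

Three bonds have to be made or broken, C7-C9, B4-O2 and O8-B4, in the reaction as drawn: `C[B:4](C)[O:8][CH:3]=[CH2:7].C[C@H](CC#N)[CH:9]=[O:2]>>C[C@H](CC#N)[C@H:9]([CH2:7][CH:3]=[O:8])[O:2][B:4](C)C`. The step drawn here, read from left to right, is an aldol addition of a boron enolate to an aldehyde over a ring of six in which boron passes from the enolate's oxygen to the aldehyde's.

The enolate, `[CH2:7]=[CH:3][O:8][B:4](C)C`, has a boron atom, B4, that carries two methyl groups and O8. O8 stands on C3, and C3 is joined by a double bond to C7, a methylene end. The aldehyde, `C[C@@H]([CH:9]=[O:2])CC#N`, has its carbonyl carbon C9 doubly bonded to O2. Besides O2, C9 bears one hydrogen and a stereocentre, and that stereocentre carries a hydrogen, a methyl group and a methylene with the cyano group. The product, `C[B:4](C)[O:2][C@@H:9]([CH2:7][CH:3]=[O:8])[C@H](C)CC#N`, is one molecule made from both. C7-C9 forms, a new carbon-carbon bond between the methylene end and the carbonyl carbon. B4-O2 forms and O8-B4 breaks, and B4 now carries the two methyl groups and O2. C3-O8 rises to a double bond, which makes C3 the carbon of a new aldehyde group. C7-C3 drops to a single bond, and O2-C9 drops to a single bond. C9 now bears hydrogen, O2, C7 and the neighbouring stereocentre, and is drawn as a stereocentre itself.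

By reaction energy is meant the difference between the separate, relaxed molecules of the two sides; the geometries come from B3LYP-D3(BJ)/def2-SVP and stay the same at both levels; electronic energies in the gas phase are used throughout. For this step the calculation gives a reaction energy of -20.3 kcal/mol at B3LYP/def2-SVP and of -27.9 kcal/mol at B3LYP-D3(BJ)/def2-SVP; the shift is -7.6 kcal/mol. Among the 70 steps counted for this class, shifts run from -7.6 kcal/mol to -2.6 kcal/mol in eight cases of ten, with a median of -5.9 kcal/mol; this step is among those counted and lies at the lower end of that span. For a further step in this class, its reaction energy at B3LYP/def2-SVP less 5.9 kcal/mol stands for the one at B3LYP-D3(BJ)/def2-SVP, usually to within 3.3 kcal/mol, as far as that span reaches from the median; it is the shift's spread that the margin measures: how near either level comes to the true value is another matter; in this class the margin exceeds half of the median shift (3.3 kcal/mol against 5.9 kcal/mol): eight of ten counted steps shift the same way, by anything from -7.6 kcal/mol to -2.6 kcal/mol, so the rule gives the direction rather than the size. Applied to this step, the rule turns -20.3 kcal/mol into -26.2 kcal/mol (less 5.9 kcal/mol); the value computed at B3LYP-D3(BJ)/def2-SVP is -27.9 kcal/mol; the difference, 1.7 kcal/mol, is inside the margin; taken over unchanged, the value at B3LYP/def2-SVP would lie 7.6 kcal/mol from the one at B3LYP-D3(BJ)/def2-SVP.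

How often such an estimate holds was counted on some computed cases of the class; for further cases it may hold less often.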